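`O=S(=O)(c1ccccc1)[CH:5]=[N+:6]=[N-:2].C/[CH:9]=[CH:1]\C=O`

Bonds to make: C5-C1 and N2-C9. The reaction as drawn, so I can read it back later: `O=S(=O)(c1ccccc1)[CH:5]=[N+:6]=[N-:2].C/[CH:9]=[CH:1]\C=O>>C[C@H:9]1[N:2]=[N:6][C@@H:5](S(=O)(=O)c2ccccc2)[C@H:1]1C=O`.

As drawn, from left to right, this step is a 1,3-dipolar cycloaddition of a diazo compound to an alkene.

On the left, C5 carries one hydrogen and the phenylsulfonyl group and is doubly bonded to N6, which holds the formal plus charge; the end atom N2 holds the formal minus charge. In the alkene, C1 and C9 share the double bond, with the methyl group on C9 and the aldehyde group on C1. C5-N6 drops to a single bond. C1-C9 drops to a single bond. On the right, the two nitrogens are still joined, C5 now sits between N6 and C1, and C9 sits between N2 and C1. So C5, N6, N2, C9 and C1 make a ring of five atoms, with the phenylsulfonyl group on C5, the aldehyde group on C1 and the methyl group on C9. Three of the ring atoms, C5, C1 and C9, are drawn as stereocentres. The drawing stops there; the rest comes from the calculation.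

Conventions for these notes: what follows is electronic energy at B3LYP-D3(BJ)/def2-SVP in the gas phase wherever nothing else is named, with each barrier counted from the complex of the two partners. Also, by bond order is meant the Wiberg bond order in the IAO basis, by charge the IAO charge.

Where does the transition state lie? The transition state comes at 44% of the stretch of the path in which the bonds change. For C5-C1 and N2-C9, at 44% of the stretch of the path in which the bonds change the electronic energy at B3LYP-D3(BJ)/def2-SVP in the gas phase is 19.0 kcal/mol above the complex of the two partners, with C5-C1 at 2.30 Å (bond order 0.30), N2-C9 at 2.13 Å (0.36). The reacting atoms form a ring of five atoms in the computed transition state, and its shape is s-cis: the non-reacting carbonyl group on C1 has its oxygen on the same side of its bond to C1 as the double bond C1-C9.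

How high is the barrier? The calculation gives a barrier in electronic energy above the complex of the two partners at B3LYP-D3(BJ)/def2-SVP in the gas phase that comes to 19.0 kcal/mol. Beside it stands a barrier in electronic energy above the complex of the two partners at ωB97M-V/def2-TZVP//B3LYP-D3(BJ)/def2-SVP in the gas phase that comes to 23.6 kcal/mol.

How far have the bond changes come at the transition state? Judged by how far the bond changes have come, the transition state is early. The path runs in one stage.

Staying with C5-C1 and N2-C9 along the path, at 76% of the stretch of the path in which the bonds change the electronic energy at B3LYP-D3(BJ)/def2-SVP in the gas phase is 6.1 kcal/mol above the complex of the two partners, with C5-C1 at 1.95 Å (bond order 0.71), N2-C9 at 1.78 Å (0.76).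

The point at 76% of that stretch is not the path's end: its energy stands 28.4 kcal/mol above the minimum at the product end of the path. Overall, the step comes with a reaction energy in electronic energy between the minima at the two ends of the path at B3LYP-D3(BJ)/def2-SVP in the gas phase that comes to -22.3 kcal/mol.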